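For the step `O=[S:5]1(=O)[CH2:3][C:4](Cl)=[CH:8][C@H:2]1c1ccccc1>>O=[S:5]=O.Cl[C:4](=[CH2:3])/[CH:8]=[CH:2]/c1ccccc1`, how high is the barrier, and what does the transition state look like?

The forecaster could see the structures, the list of bonds that change, the level, the medium and the question; it could see no number from the calculation. The structures themselves say a good deal. The reactant `O=[S:5]1(=O)[CH2:3][C:4](Cl)=[CH:8][C@H:2]1c1ccccc1` is a five-membered ring made of S5, C3, C4, C8 and C2. S5 carries two oxygens. C3 is a methylene, C4 bears the chlorine and is double-bonded to C8, and C2 bears the phenyl group and one hydrogen. The products are `O=[S:5]=O` and `[CH2:3]=[C:4](Cl)/[CH:8]=[CH:2]/c1ccccc1`. Sulfur leaves with both its oxygens, so the two bonds that break are C3-S5 and C2-S5. In the chain left behind, C3-C4 rises to a double bond, C8-C2 rises to a double bond, and C4-C8 drops to a single bond. The chlorine stays on C4 and the phenyl group stays on C2, and the new diene runs through C3, C4, C8 and C2.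

The step drawn here, read from left to right, is a cheletropic loss of sulfur dioxide from a 3-sulfolene to a diene.

The forecaster reasoned that the phenyl group on C2 would spread out the electron deficiency or radical character developing there as C2-S5 stretched. It reasoned that C3 would get no such help as a plain methylene, so that C3-S5 should remain the shorter of the two bonds at the transition state. The forecaster judged the chlorine on C4 to be close to neutral. The forecaster concluded that both carbon-sulfur bonds would stand partway between bonded and separated, and that the diene would be only partly formed. Such a transition state should be central. The forecaster thought that the phenyl group should bring the barrier down, and that the entropy gained on fragmenting should bring the free-energy barrier down a little further. The forecaster guessed a value for each of the two lengths and for the barrier.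

Now the calculation. What kind of path connects the ring to the two products? The path has a single stage, and the saddle point on it has a single imaginary frequency of 231i cm-1.

What do the two breaking bonds look like there? Start with the methylene side of the ring, where the calculation has C3-S5 at 1.85 Å at the reactant end of the path and C3-S5 at 2.13 Å at the transition state. The forecast of 2.22 Å for C3-S5 was 0.09 Å too long, which counts as a hit. On the phenyl side, the optimised structures carry C2-S5 at 1.88 Å at the reactant end of the path and C2-S5 at 2.47 Å at the transition state. The forecast of 2.52 Å for C2-S5 was 0.05 Å too long, which counts as a hit. Set side by side, C3-S5 at the transition state, 2.13 Å, is shorter than C2-S5, 2.47 Å. The motion across the saddle point involves both bonds: of the stretching of the two breaking bonds in the imaginary mode, C3-S5 makes up 63%.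

Lengths are one measure, and electron counts between atoms are another. By bond order is meant the Wiberg bond order in the IAO basis, by charge the IAO charge, at B3LYP-D3(BJ)/def2-SVP. On the sulfur side, the saddle point shows a C3-S5 bond order of 0.46 at the transition state and a C2-S5 bond order of 0.26. The carbon chain at the same point shows a C3-C4 bond order of 1.26, a C8-C2 bond order of 1.34 and a C4-C8 bond order of 1.50. Sulfur itself goes from a charge of 1.89 e on S5 at the reactant end of the path to a charge of 1.52 e on S5 at the transition state.

How far along are the two breaking bonds? C3-S5 has made 39% of its change in bond order, and C2-S5 has made 63% of its change in bond order. The two breaking bonds have made 51% of their change in bond order on average. At the transition state, C3-S5 is less advanced than C2-S5. As to the look of the transition state, the blind forecast that the transition state would be central holds: the saddle point is central.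

That leaves the energy. Barriers are counted from the reactant at its lowest located minimum; unless something else is named they are given in free energy (harmonic, 1 atm), in the gas phase, at PBE0-D3(BJ)/def2-TZVP//B3LYP-D3(BJ)/def2-SVP. For the step as a whole, the calculation arrives at a reaction energy in free energy (harmonic, 1 atm) between the separate, relaxed molecules of the two sides at PBE0-D3(BJ)/def2-TZVP//B3LYP-D3(BJ)/def2-SVP in the gas phase that comes to 2.3 kcal/mol. The climb to the saddle point comes out as a barrier of 23.4 kcal/mol in free energy (harmonic, 1 atm) above the reactant at its lowest located minimum at PBE0-D3(BJ)/def2-TZVP//B3LYP-D3(BJ)/def2-SVP in the gas phase. The blind forecast of 31.0 kcal/mol for the barrier in free energy (harmonic, 1 atm) above the reactant at its lowest located minimum at PBE0-D3(BJ)/def2-TZVP//B3LYP-D3(BJ)/def2-SVP in the gas phase was 7.6 kcal/mol too high. For steps of this kind the more reliable ωB97M-V/def2-TZVP puts the reaction energy about 7 kcal/mol lower than PBE0-D3(BJ)/def2-TZVP does, which would make it about -5 kcal/mol in free energy for this step. In free energy the step is therefore downhill, not uphill.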